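Bonds to make in `C=CC[N+:7](=[CH2:9])[O-:5].C[C:1]#[C:8]CO>>C=CC[N:7]1[CH2:9][C:8](CO)=[C:1](C)[O:5]1`: C9-C8 and O5-C1. As drawn, from left to right, this step is a 1,3-dipolar cycloaddition of a nitrone to an alkyne.

Left-hand molecule, the nitrone. N7 carries the formal plus charge and three substituents: the allyl group, O5 on a single bond and C9 on a double bond. O5 carries the formal minus charge and is attached to N7 alone. C9 is a bare methylene end, with two hydrogens and no other group.

Right-hand molecule, the alkyne, a chain of four carbons. C1 and C8 are the two carbons of the triple bond, and neither bears a hydrogen. C1 bears a methyl group, C8 a hydroxymethyl group. The two ends of the triple bond therefore carry different groups, and the drawing pairs them in one specific way: C9, the methylene end, bonds to C8, the carbon with the hydroxymethyl group, and O5 bonds to C1, the carbon with the methyl group.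

Bonds to break: none outright, as drawn. C9-N7 drops to a single bond, and C8-C1 drops to a double bond. N7-O5 is drawn as a single line on both sides of the arrow. The terminal double bond of the allyl group and the hydroxyl group carry no labels and are drawn the same on both sides. Nothing leaves either: the product holds every atom of both molecules.

At the saddle point the reacting atoms form a ring of five atoms.

New in the product is a five-membered ring of N7, C9, C8, C1 and O5, with its one double bond between C8 and C1. Both formal charges are gone. C9 is now a ring methylene, and the allyl group stays on N7.

In this class two molecules meet at the saddle point; level, geometries and harmonic frequencies: B3LYP-D3(BJ)/def2-SVP; ideal gases, 298.15 K, 1 atm each; barriers count from the separated molecules. The Gibbs free energy of activation is the electronic barrier plus the changes in zero-point energy and thermal enthalpy, plus the entropy term, which is minus the temperature times the change in entropy. The barrier goes from 7.1 kcal/mol in electronic energy to 22.1 kcal/mol in free energy: by +15.0 kcal/mol. By itself the entropy term is +14.3 kcal/mol: two molecules that moved freely are one unit at the saddle point, and that motion is now vibration. In the 201 reactions counted for this class the median correction is +13.1 kcal/mol, four in five from +12.0 kcal/mol to +14.2 kcal/mol; here it lies over that range. Adding 13.1 kcal/mol to the electronic barrier of each of these reactions gave the one in free energy to within 1.1 kcal/mol in at least four cases in five: the margin to keep. 7.1 kcal/mol plus 13.1 kcal/mol makes 20.2 kcal/mol; computed: 22.1 kcal/mol; the gap, 1.9 kcal/mol, lies outside the margin.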